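In `Fc1c(F)c(F)c([N:4]=[N+:8]=[N-:7])c(F)c1F.C[C:5]#[CH:6]>>C[c:5]1[n:4](-c2c(F)c(F)c(F)c(F)c2F)[n:8][n:7][cH:6]1` a pentafluorophenyl group sits directly on N4 of the azide `[N-:7]=[N+:8]=[N:4]c1c(F)c(F)c(F)c(F)c1F`, a methyl group sits on C5 of propyne, and a hydrogen sits on C6. The second member starts from `[N-:7]=[N+:8]=[N:4]c1ccc(F)cc1`, with a 4-fluorophenyl group at the same position, and leads to `C[c:5]1[cH:6][n:7][n:8][n:4]1-c1ccc(F)cc1`. Two bonds form, N4-C5 and N7-C6. The drawn product `Cc1cnnn1-c1c(F)c(F)c(F)c(F)c1F` has a five-membered ring of three nitrogens and two carbons. The one change therefore stands on an atom that gains a bond.

From the structures, five fluorines on the ring should pull electron density out of the azide. Propyne was thought to act through its filled orbital on the empty orbital of the azide. The forecaster reasoned that the pull would make the azide a better electrophilic partner. The single para fluorine should leave the azide close to an ordinary phenyl azide. The forecaster thought that the ortho fluorines would weaken conjugation between ring and azide. It reasoned that distortion costs would then be lower too. The forecaster argued that N4 on the methyl-bearing carbon C5 would be a mismatched orientation for an electrophilic azide, which is probably mistaken, since this orientation matches the azide's electrophilic end, N7, with propyne's more nucleophilic carbon, C6. The forecaster concluded that the pentafluorophenyl azide would have the lower barrier and that the supposed mismatch would shrink the gap without erasing it.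

Here the level is ωB97M-V/def2-TZVP//B3LYP-D3(BJ)/def2-SVP in the gas phase, energies are told in electronic energy and a barrier is measured from the separated molecules, save where something else is named. The blind forecast that the pentafluorophenyl member would have the lower barrier holds: the barrier in electronic energy above the separated molecules at ωB97M-V/def2-TZVP//B3LYP-D3(BJ)/def2-SVP in the gas phase for the 4-fluorophenyl member, 20.3 kcal/mol, is higher than that for the pentafluorophenyl member, 17.9 kcal/mol. On the size of the gap, the blind forecast of 1.5 kcal/mol for the gap by which the pentafluorophenyl member would lie below the other, both barriers taken in electronic energy above the separated molecules at ωB97M-V/def2-TZVP//B3LYP-D3(BJ)/def2-SVP in the gas phase, came out 0.9 kcal/mol too small, which counts as a hit. From one member to the other, the barrier in electronic energy above the separated molecules at ωB97M-V/def2-TZVP//B3LYP-D3(BJ)/def2-SVP in the gas phase of the pentafluorophenyl member lies 2.4 kcal/mol below that of the 4-fluorophenyl member.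

At the transition state the bond to look at is N4-C5, on the nitrogen that bears the aryl group, and then N7-C6. By bond order is meant the Wiberg bond order in the IAO basis, at B3LYP-D3(BJ)/def2-SVP. In the calculation, the transition state is early in both members. The two members are about the same in the mean share of their change in bond order that the two forming bonds have made, the share of its change in bond order that N4-C5 has made, the share of its change in bond order that N7-C6 has made and the synchronicity, all at the transition state. At the end of the step, the reaction energy in electronic energy between the separate, relaxed molecules of the two sides at ωB97M-V/def2-TZVP//B3LYP-D3(BJ)/def2-SVP in the gas phase for the 4-fluorophenyl member, -70.7 kcal/mol, and that for the pentafluorophenyl member, -70.9 kcal/mol, are about the same. For the two barriers at the level of the geometries, the barrier in electronic energy above the separated molecules at B3LYP-D3(BJ)/def2-SVP in the gas phase for the pentafluorophenyl member, 11.8 kcal/mol, is lower than that for the 4-fluorophenyl member, 14.3 kcal/mol.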